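The bonds to be made and broken in `C[N+:1](=[CH2:8])[CH-:4]/[C:10](C)=[C:7](/C(F)(F)F)[CH3:3]>>C[N:1]([CH3:8])/[CH:4]=[C:10](/C)[C:7](C(F)(F)F)=[CH2:3]` are H3-C8, which forms, and H3-C3, which breaks. The step drawn here, read from left to right, is a [1,6] shift of hydrogen from a methyl group, cis to the dipole on the far carbon of the vinyl group, to the methylene end of a vinyl azomethine ylide, giving an N-methyl-1-aminodiene.

In the reactant, N1 carries a methyl group and is joined by a double bond to C8, the methylene end. N1 bears the formal positive charge. Its other carbon neighbour, C4, bears the formal negative charge and has one hydrogen. C4 is joined by a single bond to C10, which carries a methyl group of its own and is joined by a double bond to C7. C7 has two further substituents: the trifluoromethyl group and the methyl carbon C3, the atom that gives up H3. The chain between the two carbons that exchange H3 can be read straight off the drawing: C3, C7, C10, C4, N1, C8. No ring is drawn on either side.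

On the product side the formal charges are gone, and N1 carries two methyl groups, one of them built from C8 and H3. Throughout, bond orders are Wiberg bond orders in the IAO basis. As drawn, C3-C7 rises to a double bond, and so does C10-C4, while C7-C10 drops to a single bond and N1-C8 drops to a single bond.

The drawing leaves open the energy of this change and the place of the transition state on the path. What follows is electronic energy at B3LYP-D3(BJ)/def2-SVP in the gas phase, with each barrier counted from the minimum at the reactant end of the path, wherever nothing else is named.

The atom to follow along the path is H3, placed between C3 and C8. 2% of the way along the stretch of the path in which the bonds change, the electronic energy at B3LYP-D3(BJ)/def2-SVP in the gas phase lies 1.2 kcal/mol above the minimum at the reactant end of the path; H3-C8 measures 1.95 Å (bond order 0.10), H3-C3 measures 1.13 Å (0.84).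

Where does the transition state lie? The transition state comes at 42% of the stretch of the path in which the bonds change.

Is that transition state early or late? Early or late is judged here by the bond orders: on average the two forming and breaking bonds have come 34% of their way at the transition state (early under 40%, late over 60%), which makes it early; the place on the way, in per cent of the stretch, is a second measure. Along the path the bonds change in one stage.

How high is the barrier? The calculation gives a 3.3 kcal/mol barrier above the minimum at the reactant end of the path, in electronic energy at B3LYP-D3(BJ)/def2-SVP in the gas phase. Beside it stands a 6.6 kcal/mol barrier above the minimum at the reactant end of the path, in electronic energy at ωB97M-V/def2-TZVP//B3LYP-D3(BJ)/def2-SVP in the gas phase.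

At the transition state the atoms to read are again H3, C3 and C8. 42% of the way along the stretch of the path in which the bonds change, the electronic energy at B3LYP-D3(BJ)/def2-SVP in the gas phase lies 3.3 kcal/mol above the minimum at the reactant end of the path; H3-C8 measures 1.52 Å (bond order 0.34), H3-C3 measures 1.27 Å (0.59).

The point at 42% of that stretch is not the path's end: its energy stands 24.4 kcal/mol above the minimum at the product end of the path. The step as a whole carries a -21.1 kcal/mol reaction energy between the minima at the two ends of the path, in electronic energy at B3LYP-D3(BJ)/def2-SVP in the gas phase.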